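Which bonds change in the step `C[O:7][C:3][CH2:1]C1CCC1>>C[O:7]/[CH:3]=[CH:1]/C1CCC1`, and what does the calculation give for its two sides? H1-C3 has to form and H1-C1 has to break. The step drawn here, read from left to right, is a 1,2-shift of hydrogen in a singlet carbene. The reactant, `C[O:7][C:3][CH2:1]C1CCC1`, has its carbene centre at C3, which carries the methoxy group through O7 and bears no hydrogen. Next to it, C1 is a methylene carbon that bears the cyclobutyl ring and has H1 as one of its two hydrogens. The product, `C[O:7]/[CH:3]=[CH:1]/C1CCC1`, is an enol ether and an isomer of the reactant. In it, the former H1 stands on C3, and each of C1 and C3 bears one hydrogen. C1-C3 rises to a double bond, drawn with the methoxy group and the cyclobutyl ring trans across it. Neither structure, as drawn, has a formal charge on any atom.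

A single level serves throughout, B3LYP-D3(BJ)/def2-SVP in the gas phase, for geometries and harmonic frequencies too; for both reaction energies the reactant side's energy is taken off the product side's: a difference between the reactant and the product, each at its lowest located minimum; the class is one in which one molecule becomes another; free energies are for ideal gases at 298.15 K, each species at 1 atm. A correction of +2.0 kcal/mol leads from this step's reaction energy of -50.2 kcal/mol in electronic energy to -48.2 kcal/mol in free energy. The number of molecules stays the same, so translation and nearly all rotation carry over: the entropy term alone comes to +0.5 kcal/mol; beside the entropy term stands +1.5 kcal/mol of zero-point energy and thermal enthalpy. Whatever the class, over 14,077 computed steps in which one molecule becomes another, the largest with 26 non-hydrogen atoms, 0.0 kcal/mol is the median correction, and from -1.7 kcal/mol to +2.8 kcal/mol lie four in five; where no class is known, nothing is added to the electronic reaction energy; keep a margin of 2.8 kcal/mol. Counting this class alone, 117 steps give a median correction of +1.7 kcal/mol, four in five between +0.3 kcal/mol and +2.8 kcal/mol; this step's own correction lies inside that range. The reaction energy in free energy of a further step of this class is estimated by its electronic reaction energy plus 1.7 kcal/mol, the margin being 1.4 kcal/mol (how far that range reaches from its median); neither margin says how accurate a reaction energy is at this level: each measures the spread of the correction. This step by the coarser rule: -50.2 kcal/mol unchanged, against -48.2 kcal/mol from the calculation, a gap of 2.0 kcal/mol, inside that rule's margin of 2.8 kcal/mol. By the class's median, -50.2 kcal/mol plus 1.7 kcal/mol, the estimate for this step is -48.5 kcal/mol: a gap of 0.3 kcal/mol to the computed -48.2 kcal/mol, inside the class's margin of 1.4 kcal/mol; here the class's rule comes nearer.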